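`[CH3:3][CH2:2][NH:7][CH:8]=[O:6]`

Student: What does one extra methyl group on C2 do to the barrier of this elimination?

Start with what the drawings show. The hydrogen member is `[CH3:3][CH2:2][NH:7][CH:8]=[O:6]`, the methyl member is `C[CH:2]([NH:7][CH:8]=[O:6])[CH3:3]`. In both, C2 is bonded to N7 of the formamide group and to C3, and C3 is a methyl carbon that carries H3. The step is `[CH3:3][CH2:2][NH:7][CH:8]=[O:6]>>[CH2:3]=[CH2:2].[H]/[N:7]=[CH:8]/[OH:6]`. O6-H3 forms, C3-H3 breaks, C2-N7 breaks. The reacting atoms form a ring of six atoms at the transition state. The products are an alkene and `[H]/N=C/O`. The varied group sits directly on C2, an atom that gives up a bond. C3 and H3 have the same surroundings in both members.

What would one expect from that alone? A forecaster who saw only the structures reasoned that C2 would take on some positive charge and some alkene character as nitrogen departs. It reasoned that an alkyl group on that carbon should donate electron density to it and should lead toward a more substituted double bond. The forecaster thought the hydrogen-transfer side of the ring would stay essentially unchanged. It therefore expected the methyl member to have the lower barrier, with a gap of the size that one added alkyl group would bring.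

Before any energy, the convention: the level is ωB97M-V/def2-TZVP//B3LYP-D3(BJ)/def2-SVP in the gas phase and the energies are given in electronic energy, unless something else is named; a barrier is counted from the minimum at the reactant end of the path. On the direction, the blind forecast that the methyl member would have the lower barrier holds: the barrier in electronic energy above the minimum at the reactant end of the path at ωB97M-V/def2-TZVP//B3LYP-D3(BJ)/def2-SVP in the gas phase for the methyl member, 60.9 kcal/mol, is lower than that for the hydrogen member, 64.2 kcal/mol. As for the size of the difference, the blind forecast of 2.0 kcal/mol for the gap by which the methyl member would lie below the other, both barriers taken in electronic energy above the minimum at the reactant end of the path at ωB97M-V/def2-TZVP//B3LYP-D3(BJ)/def2-SVP in the gas phase, came out 1.3 kcal/mol too small, which counts as a hit. Stated from one member to the other, the barrier in electronic energy above the minimum at the reactant end of the path at ωB97M-V/def2-TZVP//B3LYP-D3(BJ)/def2-SVP in the gas phase of the methyl member lies 3.3 kcal/mol below that of the hydrogen member.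

Now look at each transition state. A word on the yardstick: the bond orders are of Wiberg's kind, in the IAO basis, at B3LYP-D3(BJ)/def2-SVP. The change was made at C2, and the bond to ask about is C2-N7. In the calculation, at the transition state of the methyl member, O6-H3, C3-H3 and C2-N7 are about equally far along. For the hydrogen-transfer pair of the other reactant, at the transition state of the hydrogen member, C3-H3 and O6-H3 are about equally far along. Setting the two saddle points side by side, the two members are about the same in the mean share of their change in bond order that the three forming and breaking bonds have made, the share of its change in bond order that O6-H3 has made, the share of its change in bond order that C3-H3 has made, the share of its change in bond order that C2-N7 has made and the synchronicity, all at the transition state.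

Where does the step end? At the product side, the reaction energy in electronic energy between the minima at the two ends of the path at ωB97M-V/def2-TZVP//B3LYP-D3(BJ)/def2-SVP in the gas phase for the hydrogen member, 30.6 kcal/mol, is higher than that for the methyl member, 28.2 kcal/mol.

Finally, the barriers at the level of the geometries themselves. The hydrogen member has a barrier of 61.9 kcal/mol in electronic energy above the minimum at the reactant end of the path at B3LYP-D3(BJ)/def2-SVP in the gas phase for the hydrogen member. The methyl member has a barrier of 58.4 kcal/mol in electronic energy above the minimum at the reactant end of the path at B3LYP-D3(BJ)/def2-SVP in the gas phase for the methyl member.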